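Read the groups off the drawing: in `C/[N:3]=[C:6](C)/[CH:1]=[C:8](/C)[O:2][C:4](=O)c1ccoc1>>C[N:3](/[C:6](C)=[CH:1]\[C:8](C)=[O:2])[C:4](=O)c1ccoc1` methyl groups sit on N3, on C6 and on C8, and C1 carries one hydrogen.

As drawn, from left to right, this step is a 1,5-shift of an acyl group from oxygen to nitrogen.

What does the reactant hold? Follow its chain from one end: N3, C6, C1, C8, O2, C4. N3 is an imine nitrogen, double-bonded to C6. C6 is joined by a single bond to C1, and C1 is double-bonded to C8. C8 carries O2, and O2 links the chain to C4, the carbonyl carbon of an ester group.

What sits on C4 beyond that? A carbonyl oxygen and a furan ring, a five-membered ring with one oxygen atom. The ring is joined to C4 through a ring carbon that has one carbon atom between it and the ring oxygen.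

Where does the acyl group stand at each end of the step? On the left it is bonded to O2, on the right to N3, and C8, C1 and C6 lie between those two atoms.

How many bonds change, then? Six: one forms, one breaks and four change their order. N3-C4 forms, and this is the new bond to the acyl group. O2-C4 breaks. C6-C1 rises to a double bond, and C8-O2 rises to a double bond. N3-C6 drops to a single bond, and C1-C8 drops to a single bond.

The three methyl groups, the carbonyl oxygen on C4 and the furan ring stand unchanged on both sides. And what is new on the right? Two groups: an amide at N3 and a ketone at C8.

In this class one molecule passes through the saddle point; level, geometries and harmonic frequencies: B3LYP-D3(BJ)/def2-SVP; an ideal gas, 298.15 K, 1 atm; barriers count from the reactant at its lowest located minimum.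

A Gibbs free energy of activation adds to the electronic barrier the changes in zero-point energy, thermal enthalpy and, times minus the temperature, entropy.

This reaction's barrier: 6.8 kcal/mol in electronic energy, 8.4 kcal/mol in free energy; the correction is +1.6 kcal/mol.

The entropy term alone comes to +2.4 kcal/mol: a single molecule keeps its translation and nearly all its rotation on the way to the saddle point.

96 reactions counted for the class: a median correction of +2.0 kcal/mol, four in five between +1.2 kcal/mol and +2.5 kcal/mol; here it lies inside that range.

For a further reaction of the class: its electronic barrier plus 2.0 kcal/mol, margin 0.8 kcal/mol: enough in at least four of five counted reactions.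

This reaction's own sum, 8.8 kcal/mol, misses the computed 8.4 kcal/mol by 0.4 kcal/mol: inside the margin.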